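How high is the barrier of this step, and how far does that number differ from one level of theory to another?

Let's begin with the drawing, before any energy: `CC(=O)[CH:9]=[N+:8]=[N-:5].C/[CH:2]=[N:3]/c1ccc(Cl)cc1>>CC(=O)[C@H:9]1[N:8]=[N:5][N:3](c2ccc(Cl)cc2)[C@@H:2]1C`. On the left, C9 carries a hydrogen and a carbonyl group that bears a methyl group. C9 is also double-bonded to N8, which has a formal plus charge, and N8 is double-bonded to N5, which has a formal minus charge. In the second molecule, C2 carries a methyl group and a hydrogen, and it is double-bonded to N3. N3 carries a phenyl ring with a chlorine on it.

As drawn, from left to right, this step is a 1,3-dipolar cycloaddition of a diazo compound to an imine.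

Two bonds form, C9-C2 and N5-N3. C9-N8 drops to a single bond, and C2-N3 drops to a single bond. At the saddle point, the reacting atoms form a ring of five atoms, and the carbonyl group on C9 is s-trans, with its oxygen on the side of its bond to C9 away from the double bond C9-N8.

The saddle point and the minima on both sides were optimised at B3LYP-D3(BJ)/def2-SVP, and every other level you will meet here is a single point on those geometries. That leaves three questions for us. What barrier does the level of the geometries give? What do the other levels give for this same saddle point? How far does each of them stand from the first number?

For what comes now, unless the sentence names something else, read every energy as electronic energy at B3LYP-D3(BJ)/def2-SVP in the gas phase and every barrier as measured from the separated molecules. The level of the geometries yields a barrier that comes to 17.2 kcal/mol in electronic energy above the separated molecules at B3LYP-D3(BJ)/def2-SVP in the gas phase. Two of the other levels share a functional and differ in basis set. The first of this pair yields a barrier that comes to 15.9 kcal/mol in electronic energy above the separated molecules at PBE0-D3(BJ)/def2-SVP//B3LYP-D3(BJ)/def2-SVP in the gas phase, and its partner yields a barrier that comes to 18.6 kcal/mol in electronic energy above the separated molecules at PBE0-D3(BJ)/def2-TZVP//B3LYP-D3(BJ)/def2-SVP in the gas phase. Three single points remain. One of them gives a barrier that comes to 22.4 kcal/mol in electronic energy above the separated molecules at M06-2X/def2-TZVP//B3LYP-D3(BJ)/def2-SVP in the gas phase. The next gives a barrier that comes to 22.5 kcal/mol in electronic energy above the separated molecules at ωB97X-D/def2-TZVP//B3LYP-D3(BJ)/def2-SVP in the gas phase. The last of the three gives a barrier that comes to 20.3 kcal/mol in electronic energy above the separated molecules at ωB97M-V/def2-TZVP//B3LYP-D3(BJ)/def2-SVP in the gas phase.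

Now the reaction energies, taken in the same order of levels. Going from the two molecules to the product, the level of the geometries yields a -20.9 kcal/mol reaction energy in electronic energy between the separate, relaxed molecules of the two sides at B3LYP-D3(BJ)/def2-SVP in the gas phase. The pair that shares a functional yields a -29.6 kcal/mol reaction energy in electronic energy between the separate, relaxed molecules of the two sides at PBE0-D3(BJ)/def2-SVP//B3LYP-D3(BJ)/def2-SVP in the gas phase and a -23.7 kcal/mol reaction energy in electronic energy between the separate, relaxed molecules of the two sides at PBE0-D3(BJ)/def2-TZVP//B3LYP-D3(BJ)/def2-SVP in the gas phase. Two of the remaining levels yield a -18.6 kcal/mol reaction energy in electronic energy between the separate, relaxed molecules of the two sides at M06-2X/def2-TZVP//B3LYP-D3(BJ)/def2-SVP in the gas phase and a -20.7 kcal/mol reaction energy in electronic energy between the separate, relaxed molecules of the two sides at ωB97X-D/def2-TZVP//B3LYP-D3(BJ)/def2-SVP in the gas phase. The remaining one yields a -22.4 kcal/mol reaction energy in electronic energy between the separate, relaxed molecules of the two sides at ωB97M-V/def2-TZVP//B3LYP-D3(BJ)/def2-SVP in the gas phase.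

That brings us back to your second question, how far each barrier stands from the number at the level of the geometries. Let's walk through the levels once more, in the order we used. Set against B3LYP-D3(BJ)/def2-SVP, PBE0-D3(BJ)/def2-SVP//B3LYP-D3(BJ)/def2-SVP lowers the barrier, counted from the separated molecules, by 1.3 kcal/mol; both barriers are in electronic energy in the gas phase. For its partner with the other basis set, set against B3LYP-D3(BJ)/def2-SVP, PBE0-D3(BJ)/def2-TZVP//B3LYP-D3(BJ)/def2-SVP raises the barrier, counted from the separated molecules, by 1.4 kcal/mol; both barriers are in electronic energy in the gas phase. Turning to the three remaining single points, set against B3LYP-D3(BJ)/def2-SVP, M06-2X/def2-TZVP//B3LYP-D3(BJ)/def2-SVP raises the barrier, counted from the separated molecules, by 5.2 kcal/mol; both barriers are in electronic energy in the gas phase. Next in line, set against B3LYP-D3(BJ)/def2-SVP, ωB97X-D/def2-TZVP//B3LYP-D3(BJ)/def2-SVP raises the barrier, counted from the separated molecules, by 5.3 kcal/mol; both barriers are in electronic energy in the gas phase. And for the last of them, set against B3LYP-D3(BJ)/def2-SVP, ωB97M-V/def2-TZVP//B3LYP-D3(BJ)/def2-SVP raises the barrier, counted from the separated molecules, by 3.1 kcal/mol; both barriers are in electronic energy in the gas phase.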